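`Cl[C:3]([CH:5]=[C:6]=[O:4])=[O:9].O=[N+]([O-])c1cccc([CH:2]=[O:1])c1>>O=[N+]([O-])c1cccc([C@H:2]2[O:9][C:3](Cl)=[CH:5][C:6](=[O:4])[O:1]2)c1`

`C[C:3](=[O:9])[CH:5]=[C:6]=[O:4].O=[N+]([O-])c1cccc([CH:2]=[O:1])c1>>C[C:3]1=[CH:5][C:6](=[O:4])[O:1][C@H:2](c2cccc([N+](=O)[O-])c2)[O:9]1`

The two reactions drawn here belong to one class: read from left to right, each is a [4+2] cycloaddition of an alpha-oxoketene with a carbonyl compound to a 1,3-dioxin-4-one.

Same in both: the aldehyde partner, a benzene ring with a nitro group meta to the aldehyde carbon C2, whose oxygen is O1. Same again: the ketene chain of the other partner, where C5, carrying one hydrogen, is double-bonded to C6, and C6 is double-bonded to O4. C5 is also bonded to C3, a carbonyl carbon with oxygen O9. Two bonds form in each reaction: O9-C2, between the acyl oxygen and the aldehyde carbon, and C6-O1, between the ketene carbon and the aldehyde oxygen. No link between two atoms is lost. O9-C3 drops to a single bond, C3-C5 rises to a double bond, C5-C6 drops to a single bond, and C2-O1 drops to a single bond.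

The changed group is the third substituent on C3: a chlorine atom in the chloro member, a methyl group in the methyl member. C3 is in neither new bond, but it is directly bonded to O9, one end of O9-C2. So the group sits on an atom next to a bond-forming atom, and its own bond to C3 is drawn alike on both sides.

Each product holds a six-membered ring. Its atoms run O9, C2, O1, C6, C5, C3. C2 carries the nitrophenyl ring and one hydrogen, C6 keeps O4 as an exocyclic carbonyl oxygen, and C3 keeps its chlorine atom or methyl group.

Gaps of 1.0 kcal/mol or less are left uncalled; each structure is the one optimised at B3LYP-D3(BJ)/def2-SVP, whatever the level of its energy; every barrier below is an electronic energy in the gas phase; the zero of both barriers is the separated molecules. At M06-2X/def2-TZVP, the chloro member has a barrier of 6.7 kcal/mol and the methyl member one of 5.3 kcal/mol; the methyl member's is the lower by 1.4 kcal/mol. The barriers at ωB97M-V/def2-TZVP are 5.4 kcal/mol for the chloro member and 3.5 kcal/mol for the methyl member; the gap is 1.9 kcal/mol, and the lower barrier is the methyl member's. Set against M06-2X/def2-TZVP, ωB97M-V/def2-TZVP moves the chloro member's barrier by -1.3 kcal/mol and the methyl member's by -1.8 kcal/mol; taken as the methyl member's barrier less the chloro member's, the gap is -1.4 kcal/mol at M06-2X/def2-TZVP and -1.9 kcal/mol at ωB97M-V/def2-TZVP, a move of 0.5 kcal/mol. Over 628 counted pairs, made of 377 reactions of this class, by size, the median move is 1.3 kcal/mol for a barrier and 0.3 kcal/mol for a gap, and eight gaps of ten move by 0.6 kcal/mol or less; counted over the 302 pairs whose gap is called at M06-2X/def2-TZVP: the same order at ωB97M-V/def2-TZVP in 245, the other order in none, too close to call in 57; the count takes in this pair too. Should a further pair of this class come up, the estimate of the gap at ωB97M-V/def2-TZVP is the gap at M06-2X/def2-TZVP, to within 0.6 kcal/mol in eight cases of ten; the barriers themselves move at least twice as far: 1.3 kcal/mol in the median against 0.3 kcal/mol; none of these numbers says how accurate either level is. Worked on this pair: a move of 0.5 kcal/mol, within the allowance of 0.6 kcal/mol; the pair's order holds: the methyl member has the lower barrier at M06-2X/def2-TZVP and at ωB97M-V/def2-TZVP.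

How often such an estimate holds was counted on some computed cases of the class; for further cases it may hold less often.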